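Start with the two partners as drawn. The azide `COC[N:1]=[N+:6]=[N-:8]` carries a methoxymethyl group on N1, and N8 at the far end of the chain N1, N6, N8 has no substituent. The alkene `C/[CH:7]=[CH:5]\[N+](=O)[O-]` has a nitro group on C5 and a methyl group on C7, and these two groups stand cis across the double bond. Either end of the azide chain can bond to either carbon, so two rings of five atoms can be drawn.

One path is `COC[N:1]=[N+:6]=[N-:8].C/[CH:7]=[CH:5]\[N+](=O)[O-]>>COC[N:1]1[N:6]=[N:8][C@H:7](C)[C@@H:5]1[N+](=O)[O-]`. Here N1-C5 and N8-C7 form, and the nitro-bearing carbon ends up on the substituted nitrogen, giving `COCN1N=N[C@H](C)[C@@H]1[N+](=O)[O-]`. The other path is `COC[N:1]=[N+:6]=[N-:8].C/[CH:7]=[CH:5]\[N+](=O)[O-]>>COC[N:1]1[N:6]=[N:8][C@H:5]([N+](=O)[O-])[C@@H:7]1C`. Here N1-C7 and N8-C5 form, and the nitro-bearing carbon ends up on the terminal nitrogen, giving `COC[N:1]1[N:6]=[N:8][C@H:5]([N+](=O)[O-])[C@@H:7]1C`. On both paths C5-C7 drops to a single bond, and so does N1-N6.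

From the structures alone the forecaster reasoned that the filled orbital of the azide would meet the empty orbital of the alkene. It reasoned that the empty orbital should be polarized toward C7, the carbon remote from the nitro group. The filled orbital should be polarized toward N1 in the forecaster's view. The best match would then join N1 to C7 and N8 to C5. The forecaster argued that the rival path would put the methoxymethyl group next to the nitro group in the forming ring, and that the two would repel each other. In the other path the methoxymethyl group would sit beside the small methyl group. The forecaster judged that orbital match and relief from that repulsion would reinforce each other. The forecaster expected that the path with the nitro-bearing carbon at the terminal nitrogen would have the lower barrier. It expected that the gap would be clear but moderate.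

Unless something else is named, barriers are counted from the separated molecules and given in electronic energy, in the gas phase, at ωB97M-V/def2-TZVP//B3LYP-D3(BJ)/def2-SVP. Concerning the order of the two barriers, the blind forecast that the nitro-bearing carbon at terminal nitrogen path would have the lower barrier holds: the barrier in electronic energy above the separated molecules at ωB97M-V/def2-TZVP//B3LYP-D3(BJ)/def2-SVP in the gas phase on the nitro-bearing carbon at substituted nitrogen path, 19.8 kcal/mol, is higher than that on the nitro-bearing carbon at terminal nitrogen path, 16.8 kcal/mol. The blind forecast of 3.0 kcal/mol for the gap by which the nitro-bearing carbon at terminal nitrogen path would lie below the other, both barriers taken in electronic energy above the separated molecules at ωB97M-V/def2-TZVP//B3LYP-D3(BJ)/def2-SVP in the gas phase, came out exactly right, which counts as a hit. The nitro-bearing carbon at terminal nitrogen path is favoured over the nitro-bearing carbon at substituted nitrogen path, of the paths computed, and the barrier in electronic energy above the separated molecules at ωB97M-V/def2-TZVP//B3LYP-D3(BJ)/def2-SVP in the gas phase of the nitro-bearing carbon at substituted nitrogen path lies 3.0 kcal/mol above that of the nitro-bearing carbon at terminal nitrogen path.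

Now to the transition states, where the reacting atoms form a ring of five atoms on each path. The bond orders are of Wiberg's kind, in the IAO basis, at B3LYP-D3(BJ)/def2-SVP. Of the new bonds in that ring, N1-C7 stands at 39% of its change in bond order at the transition state of the nitro-bearing carbon at terminal nitrogen path, and N8-C5 stands at 30% of its change in bond order. Across the fork, N1-C5 stands at 34% of its change in bond order at the transition state of the nitro-bearing carbon at substituted nitrogen path, and N8-C7 stands at 42% of its change in bond order. The two paths are about the same in the mean share of their change in bond order that the two forming bonds have made and the synchronicity, all at the transition state, and the transition state is early in both paths.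

The two products differ in where the nitro group lands: beside N1 and its methoxymethyl group in one ring, beside N8 in the other. Set side by side, the reaction energy in electronic energy between the separate, relaxed molecules of the two sides at ωB97M-V/def2-TZVP//B3LYP-D3(BJ)/def2-SVP in the gas phase on the nitro-bearing carbon at terminal nitrogen path, -31.6 kcal/mol, is higher than that on the nitro-bearing carbon at substituted nitrogen path, -35.3 kcal/mol. Read at the geometry's own level, the barrier in electronic energy above the separated molecules at B3LYP-D3(BJ)/def2-SVP in the gas phase on the nitro-bearing carbon at terminal nitrogen path, 10.3 kcal/mol, is lower than that on the nitro-bearing carbon at substituted nitrogen path, 13.3 kcal/mol.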